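`c1coc([CH2:9][C:8][Cl:5])c1`

A chlorine atom, Cl5, sits on C8 and a furan ring sits on C9 in the reaction `c1coc([CH2:9][C:8][Cl:5])c1>>c1coc(/[CH:9]=[CH:8]\[Cl:5])c1`.

The step drawn here, read from left to right, is a 1,2-shift of hydrogen in a singlet carbene.

The reactant, `[Cl:5][C:8][CH2:9]c1ccco1`, is a neutral molecule in which C8 is the carbene carbon and bears no hydrogen. C9 is a methylene carbon whose two hydrogens include H9. The furan ring, a five-membered ring of four carbons and one oxygen, is joined to C9 through the ring carbon next to the ring oxygen. The product, `[Cl:5]/[CH:8]=[CH:9]\c1ccco1`, is a neutral alkenyl chloride with the furan ring on the other alkene carbon. On the product side, H9-C8 is a new bond and H9-C9 is gone. C9-C8, drawn as a single bond in the reactant, rises to a double bond. Cl5 and the furan ring are drawn cis across that double bond.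

The class is one in which one molecule becomes another; everything here is at B3LYP-D3(BJ)/def2-SVP in the gas phase, the geometries and harmonic frequencies too; both reaction energies are differences between the reactant and the product, each at its lowest located minimum, product side less reactant side; 298.15 K, every species an ideal gas at 1 atm. In electronic energy the reaction energy is -67.2 kcal/mol, in free energy -64.5 kcal/mol: this step's correction comes to +2.7 kcal/mol. +1.2 kcal/mol is the entropy term by itself: with the count of molecules unchanged, translation carries over and rotation nearly so; beside the entropy term stands +1.5 kcal/mol of zero-point energy and thermal enthalpy. Leaving the class aside and counting all 14,077 computed steps in which one molecule becomes another, none larger than 26 non-hydrogen atoms, the median correction is 0.0 kcal/mol, four in five from -1.7 kcal/mol to +2.8 kcal/mol; where no class is known, nothing is added to the electronic reaction energy; keep a margin of 2.8 kcal/mol. Set apart as this class, 117 counted steps show a median correction of +1.7 kcal/mol, with +0.3 kcal/mol to +2.8 kcal/mol for four in five; this step's own correction lies inside that range. With the class known, add 1.7 kcal/mol to a further step's electronic reaction energy to get the one in free energy, with a margin of 1.4 kcal/mol, that range's farthest reach from its median; the margins told here describe the correction's spread, not the reaction energy's accuracy. Here the rule by the count of molecules leaves -67.2 kcal/mol as it stands, and the calculation gives -64.5 kcal/mol: a gap of 2.7 kcal/mol, inside that rule's margin of 2.8 kcal/mol. The class's rule yields -67.2 kcal/mol plus 1.7 kcal/mol, that is -65.5 kcal/mol, and leaves 1.0 kcal/mol to the computed -64.5 kcal/mol: inside the class's margin of 1.4 kcal/mol; on this step the class's rule is the closer of the two.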